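Look at what is drawn before you reach for any energy: `CS[C@@]1(C)C[C@H:9]2[CH:8]=[CH:7][C@@H:2]1[C:1](=O)[O:3]2>>O=[C:1]=[O:3].CS[C@@]1(C)C[CH:9]=[CH:8][CH:7]=[CH:2]1`. Which groups sit on the reacting atoms? C2 carries the carbonyl carbon C1, and one of its ring neighbours is a carbon bearing a methyl group and a methylthio group. C9 carries the oxygen O3, and a methylene group stands next to it. Between C2 and C9 lie C7 and C8, joined by a double bond.

What must change? C2-C1 breaks and C9-O3 breaks, two bonds in all. C2-C7 rises to a double bond, C8-C9 rises to a double bond, and C7-C8 drops to a single bond. O3-C1 rises to a double bond, and C1 leaves with its two oxygens as carbon dioxide. The ring that remains is six-membered, has two double bonds and still carries the methyl and methylthio groups. The step drawn here, read from left to right, is a retro-Diels-Alder loss of carbon dioxide from the bicyclic adduct of a 2-pyrone and an alkene.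

The saddle point and the minima on both sides were optimised at B3LYP-D3(BJ)/def2-SVP in the gas phase. Every other level you meet here is a single point on those structures. So two questions are open. How far does the barrier differ from level to level, and what reaction energy does each level give? Note that energies are given in electronic energy at B3LYP-D3(BJ)/def2-SVP in the gas phase and a barrier is counted from the reactant at its lowest located minimum, unless something else is named.

Take the shifts one at a time, and start with B3LYP/6-31G(d). From B3LYP-D3(BJ)/def2-SVP to B3LYP/6-31G(d)//B3LYP-D3(BJ)/def2-SVP the barrier, counted from the reactant at its lowest located minimum, moves by 0.1 kcal/mol: the two values count as about the same; both barriers are in electronic energy in the gas phase. What does another functional do on that same basis set? From B3LYP-D3(BJ)/def2-SVP to M06-2X/6-31G(d)//B3LYP-D3(BJ)/def2-SVP the barrier, counted from the reactant at its lowest located minimum, rises by 8.7 kcal/mol; both barriers are in electronic energy in the gas phase. And that functional on another basis set? From B3LYP-D3(BJ)/def2-SVP to M06-2X/def2-TZVP//B3LYP-D3(BJ)/def2-SVP the barrier, counted from the reactant at its lowest located minimum, rises by 6.9 kcal/mol; both barriers are in electronic energy in the gas phase. What about the two remaining levels, which share that second basis set? From B3LYP-D3(BJ)/def2-SVP to ωB97M-V/def2-TZVP//B3LYP-D3(BJ)/def2-SVP the barrier, counted from the reactant at its lowest located minimum, rises by 6.7 kcal/mol; both barriers are in electronic energy in the gas phase. The remaining one is this: from B3LYP-D3(BJ)/def2-SVP to ωB97X-D/def2-TZVP//B3LYP-D3(BJ)/def2-SVP the barrier, counted from the reactant at its lowest located minimum, rises by 4.8 kcal/mol; both barriers are in electronic energy in the gas phase.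

Now you can have the barriers themselves, in the same order of levels. Keeping the structures of the saddle point and of the minima on both sides as B3LYP-D3(BJ)/def2-SVP gave them, the barrier in electronic energy above the reactant at its lowest located minimum in the gas phase is 30.7 kcal/mol at B3LYP-D3(BJ)/def2-SVP, 30.8 kcal/mol at B3LYP/6-31G(d), 39.4 kcal/mol at M06-2X/6-31G(d), 37.6 kcal/mol at M06-2X/def2-TZVP, 37.4 kcal/mol at ωB97M-V/def2-TZVP and 35.5 kcal/mol at ωB97X-D/def2-TZVP.

The reaction energies come in that order too. You start from a reaction energy that comes to -6.2 kcal/mol in electronic energy between the separate, relaxed molecules of the two sides at B3LYP-D3(BJ)/def2-SVP in the gas phase, and beside it stands a reaction energy that comes to -10.7 kcal/mol in electronic energy between the separate, relaxed molecules of the two sides at B3LYP/6-31G(d)//B3LYP-D3(BJ)/def2-SVP in the gas phase. The next pair is a reaction energy that comes to 0.2 kcal/mol in electronic energy between the separate, relaxed molecules of the two sides at M06-2X/6-31G(d)//B3LYP-D3(BJ)/def2-SVP in the gas phase and a reaction energy that comes to -5.9 kcal/mol in electronic energy between the separate, relaxed molecules of the two sides at M06-2X/def2-TZVP//B3LYP-D3(BJ)/def2-SVP in the gas phase. The closing pair is a reaction energy that comes to -3.8 kcal/mol in electronic energy between the separate, relaxed molecules of the two sides at ωB97M-V/def2-TZVP//B3LYP-D3(BJ)/def2-SVP in the gas phase and a reaction energy that comes to -8.3 kcal/mol in electronic energy between the separate, relaxed molecules of the two sides at ωB97X-D/def2-TZVP//B3LYP-D3(BJ)/def2-SVP in the gas phase.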